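Start with what the drawing settles, and nothing beyond it: `CC[C@]1(C(=O)OC)C[C@@H:7]2[N:3]=[N:2][C@H:8]1[CH:9]=[N:6]2>>CC[C@]1(C(=O)OC)C[CH:7]=[N:6][CH:9]=[CH:8]1.[N:2]#[N:3]`. Bridgehead C7 carries a hydrogen and is joined to N6 and to a methylene. Bridgehead C8 carries a hydrogen and is joined to C9 and to the quaternary carbon that bears the ethyl group and the methyl ester. C9 and N6 share a double bond, and N2 and N3 share another, bridging C7 and C8.

Which bonds must change? C8-N2 and N3-C7 break, and N2 and N3 leave as dinitrogen. N6-C9 drops to a single bond, while C8-C9 and C7-N6 each rise to a double bond and N2-N3 rises to a triple bond. The ring left behind has six atoms. As drawn, from left to right, this step is a retro-Diels-Alder loss of dinitrogen from the bicyclic adduct of an azine and an alkene.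

How easy should this loss be, judging from the structures alone? The forecaster reasoned that azo bicycles of this kind should lose dinitrogen easily. The forecaster argued that the products should gain an exceptionally strong triple bond and a relaxed, conjugated ring. It expected an easy barrier and a strongly downhill reaction energy.

What must be fixed before any energy can mean something? Unless something else is named, an energy here is an electronic energy at ωB97M-V/def2-TZVP on geometries from B3LYP-D3(BJ)/def2-SVP in the gas phase and a barrier is counted from the reactant at its lowest located minimum. The saddle point then stands at an 11.5 kcal/mol barrier at ωB97M-V/def2-TZVP//B3LYP-D3(BJ)/def2-SVP in the gas phase, in electronic energy, above the reactant at its lowest located minimum. The blind forecast of 22.0 kcal/mol for the barrier in electronic energy above the reactant at its lowest located minimum at ωB97M-V/def2-TZVP//B3LYP-D3(BJ)/def2-SVP in the gas phase turned out 10.5 kcal/mol too high.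

Is that figure the barrier, or one barrier among several? Zero-point energy comes next, and with it the calculation has a 9.6 kcal/mol barrier at ωB97M-V/def2-TZVP//B3LYP-D3(BJ)/def2-SVP in the gas phase, in electronic energy with zero-point energy, above the reactant at its lowest located minimum. The enthalpy of activation is the enthalpy of the saddle point minus that of the reactant, with zero-point and thermal energy added to the electronic energy of each. For enthalpy the figure is a 9.8 kcal/mol barrier at ωB97M-V/def2-TZVP//B3LYP-D3(BJ)/def2-SVP in the gas phase, in enthalpy, above the reactant at its lowest located minimum. The harmonic treatment of free energy brings a 9.5 kcal/mol barrier at ωB97M-V/def2-TZVP//B3LYP-D3(BJ)/def2-SVP in the gas phase, in free energy (harmonic, 1 atm), above the reactant at its lowest located minimum. What do the low modes do? Treated after Grimme, they give a 9.4 kcal/mol barrier at ωB97M-V/def2-TZVP//B3LYP-D3(BJ)/def2-SVP in the gas phase, in free energy (low modes after Grimme, 1 atm), above the reactant at its lowest located minimum. And the standard state? The harmonic treatment on the molar state gives a 9.5 kcal/mol barrier at ωB97M-V/def2-TZVP//B3LYP-D3(BJ)/def2-SVP in the gas phase, in free energy (harmonic, 1 M), above the reactant at its lowest located minimum. With low modes after Grimme, the molar state gives a 9.4 kcal/mol barrier at ωB97M-V/def2-TZVP//B3LYP-D3(BJ)/def2-SVP in the gas phase, in free energy (low modes after Grimme, 1 M), above the reactant at its lowest located minimum.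

What of the other starting point, the minimum at the reactant end of the path? Counted from there, the saddle point has an 11.5 kcal/mol barrier at ωB97M-V/def2-TZVP//B3LYP-D3(BJ)/def2-SVP in the gas phase, in electronic energy, above the minimum at the reactant end of the path.

Where does the step lead? The path ends with a -35.5 kcal/mol reaction energy at ωB97M-V/def2-TZVP//B3LYP-D3(BJ)/def2-SVP in the gas phase, in electronic energy, between the minima at the two ends of the path. Its two ends also show a -32.8 kcal/mol reaction energy at B3LYP-D3(BJ)/def2-SVP in the gas phase, in electronic energy, between the minima at the two ends of the path. The two sides have a -34.0 kcal/mol reaction energy at ωB97M-V/def2-TZVP//B3LYP-D3(BJ)/def2-SVP in the gas phase, in electronic energy, between the separate, relaxed molecules of the two sides. The blind forecast of -45.0 kcal/mol for the reaction energy in electronic energy between the separate, relaxed molecules of the two sides at ωB97M-V/def2-TZVP//B3LYP-D3(BJ)/def2-SVP in the gas phase turned out 11.0 kcal/mol too low.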